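On the left of `COc1cccc([C:2](=[O:9])[CH2:7][B:1](C)C)c1>>COc1cccc([C:2]([O:9][B:1](C)C)=[CH2:7])c1`, C2 is a carbonyl carbon: it bears O9 through a double bond, a benzene ring with a methoxy group meta to the point of attachment, and the methylene carbon C7. C7 bears two hydrogens and B1, and B1 bears two methyl groups, so boron has three carbon neighbours and O9 has no bond to it. As drawn, from left to right, this step is a 1,3-shift of boron from carbon to oxygen in an alpha-boryl ketone.

The three atoms O9, C2 and C7 form a chain in that order, and in the reactant `COc1cccc([C:2](=[O:9])[CH2:7][B:1](C)C)c1` B1 stands on the C7 end of that chain. Four bonds change between these labelled atoms. The B1-O9 bond forms, and the B1-C7 bond breaks. The C7-C2 bond rises to a double bond, and the C2-O9 bond drops to a single bond. The benzene ring, its methoxy group and the two methyl groups on boron stay outside this set of bonds. Both hydrogens stay on C7. No atom is gained or lost between the two sides, neither structure carries a formal charge, and boron has three neighbours on both sides as drawn.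

The product `[CH2:7]=[C:2]([O:9][B:1](C)C)c1cccc(OC)c1` has a new boron-oxygen bond and a new carbon-carbon double bond. C7 is now a methylene end, O9 now links C2 to B1, and B1 now bears O9 and the two methyl groups.

Both barriers are electronic energies in the gas phase, counted from the reactant at its lowest located minimum, on geometries from B3LYP-D3(BJ)/def2-SVP. 8.9 kcal/mol at B3LYP/def2-SVP, 10.0 kcal/mol at B3LYP-D3(BJ)/def2-SVP: this step's barrier moves by +1.1 kcal/mol between the two. Its class, 41 steps computed alike, has a median of +0.9 kcal/mol for that change, with eight of ten from +0.1 kcal/mol to +1.4 kcal/mol: this step lies inside that span. The barrier at B3LYP/def2-SVP with the class's median added came within 0.8 kcal/mol of the barrier at B3LYP-D3(BJ)/def2-SVP in eight of ten or more of these steps: allow for as much on a next step of the class. On this step itself 8.9 kcal/mol with the median added gives 9.8 kcal/mol, 0.2 kcal/mol from the 10.0 kcal/mol at B3LYP-D3(BJ)/def2-SVP: within that allowance; with nothing added the two barriers lie 1.1 kcal/mol apart; this step is itself among the 41 steps counted.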